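Across `C[N:2]([C:8](c1cccnc1)=[O:7])[Si:9](C)(C)C>>C/[N:2]=[C:8](\c1cccnc1)[O:7][Si:9](C)(C)C`, one bond has to be made, Si9-O7, and one has to be broken, Si9-N2: the silicon atom Si9 passes from N2 to O7 across the amide unit. The reactant is a tertiary amide of pyridine. Its carbonyl carbon C8 holds the double bond to O7, the single bond to N2 and a bond to a carbon of the pyridine ring, and that ring carbon stands one carbon removed from the ring nitrogen. N2 carries a methyl group beside Si9, and Si9 carries three methyl groups of its own: the group that moves is a trimethylsilyl group. N2 and O7 are the two ends of a three-atom chain through C8, with Si9 at the nitrogen end in the reactant and no bond between N2 and O7 on either side of the reaction. In the product, a silyl imidate, N2-C8 rises to a double bond and C8-O7 drops to a single bond; O7 now bears Si9, and N2 bears the methyl group alone.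

A card (a summary in numbers, counted over reactions of one class) of this reaction's class rests on 31 reactions that we have computed ourselves; each is, as drawn, a 1,3-shift of a silyl group from nitrogen to oxygen; these reactions all start from a carboxamide with a silyl group on nitrogen; each holds 12 to 18 non-hydrogen atoms in all. All energies here are electronic, at ωB97M-V/def2-TZVP//B3LYP-D3(BJ)/def2-SVP in the gas phase, and a barrier is measured from the minimum at the reactant end of the path. From 12.9 kcal/mol to 20.1 kcal/mol run the middle eight tenths of the card's barriers; the median of all is 18.5 kcal/mol. Tried on its own members, each left out in turn, the median of the others misses the calculated barrier by 2.6 kcal/mol on the mean; 55% of these estimates lie within two kcal/mol. The other members' median gives this reaction 18.5 kcal/mol. For this reaction the calculation gives a barrier of 15.0 kcal/mol. This barrier lies inside the span in which eight of ten of the card's barriers lie. The estimate stands 3.5 kcal/mol too high, which is larger than the 2.6 kcal/mol that the card errs by on the mean. At the saddle point, for Si9-O7 the card's middle eight tenths run from 1.99 Å to 2.06 Å, the card's estimate is 2.04 Å, the calculated length 1.99 Å; for Si9-N2 the card's middle eight tenths run from 2.02 Å to 2.11 Å, the card's estimate is 2.09 Å, the calculated length 2.05 Å.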